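`COC(=O)[C:8]1=[C:3](F)[C@H:1]2O[C@@H:7]1[CH:4]=[CH:6]2`

An ester group on C8 and a fluorine on C3 are what catch the eye in the step as drawn: `COC(=O)[C:8]1=[C:3](F)[C@H:1]2O[C@@H:7]1[CH:4]=[CH:6]2>>COC(=O)[c:8]1[c:3](F)[cH:1]o[cH:7]1.[CH:6]#[CH:4]`. The step drawn here, read from left to right, is a retro-Diels-Alder loss of an alkyne from a 7-oxanorbornadiene to a furan.

The reactant is bicyclic, and it pays to walk round it atom by atom. C8 carries the methyl ester through its carbonyl carbon and is double-bonded to C3, which carries the fluorine. C1 and C7 are the two bridgeheads: each carries one hydrogen, and each is bonded to the bridging oxygen. C1 is bonded to the fluorine-bearing C3, and C7 is bonded to the ester-bearing C8. The other side of the skeleton is the double bond between C4 and C6, two carbons that carry one hydrogen each and no substituent. C4 is bonded to C7, and C6 is bonded to C1. The carbons C1, C3, C8, C7, C4 and C6 make a six-membered ring, and the oxygen spans C1 and C7.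

Two bonds break: C1-C6 and C7-C4. The drawing shows no new bond between atoms that start apart. The two-carbon unit of C4 and C6 leaves as acetylene, `[CH:6]#[CH:4]`, and C4-C6 ends as a triple bond. What stays behind is the five-membered ring of C1, C3, C8, C7 and the oxygen, which is the furan `COC(=O)[c:8]1[cH:7]o[cH:1][c:3]1F`. Written with alternating bonds, C1-C3 rises to a double bond. C8-C7 rises to a double bond as well. C3-C8 drops to a single bond. The oxygen is bonded to C1 and C7 on both sides of the arrow.

In the furan the fluorine stays on C3 and the ester group stays on C8, so the two substituted carbons are neighbours, and neither is bonded to the oxygen. C1 and C7 each keep their hydrogen. The two breaking bonds differ in what stands next to them in the drawing: C1-C6 has the fluorine one atom along from C1, on C3, while C7-C4 has the ester group one atom along from C7, on C8.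

How far a bond has come means the share that it has made of its change in Wiberg bond order between the path's two ends; energies are electronic, at B3LYP-D3(BJ)/def2-SVP, in the gas phase, counted from the minimum at the reactant end of the path. 38.7 kcal/mol is the barrier, +12.4 kcal/mol the reaction energy. The saddle point has C1-C6 at 2.26 Å (bond order 0.34) and C7-C4 at 2.08 Å (bond order 0.42). 61%: so far, on the mean, the two breaking bonds have come at the saddle point; over 90 steps of the class, computed alike, the median is 60%, and the middle eight tenths run from 59% to 62%: this step lies at the upper edge of that span, within a point of its end. These steps split at their median reaction energy, +11.2 kcal/mol: the less uphill half has its saddle points at a median of 60%, the other half at 61%: within a point of each other: in this class the two halves do not part; this step is of the more uphill half. Three classes computed alike, in the order of their median reaction energies, each with that median and with the median of how far the bonds have come at its saddle points: a 1,3-dipolar cycloaddition of a nitrile sulfide to an alkene, 410 steps: -33.6 kcal/mol, 27%; a hetero-Diels-Alder reaction of a diene with a heterodienophile, 614 steps: -15.4 kcal/mol, 43%; this step's class, 90 steps: +11.2 kcal/mol, 60%. On a next step of this step's class allow for 2 points to either side of the class's median: eight of ten or more of its steps lie within that. At the more reliable ωB97M-V/def2-TZVP the median reaction energy for the 1,3-dipolar cycloaddition of a nitrile sulfide to an alkene would be about -44 kcal/mol in place of -33.6 kcal/mol.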